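The forecaster looked at the two structures and asked how the two ends of one molecule would meet the triple bond of the other. The reaction as drawn is `Br/[CH:2]=[CH:8]/[CH:9]=[CH2:1].C[C:4]#[C:5]C#N>>C[C:4]1=[C:5](C#N)[C@H:2](Br)[CH:8]=[CH:9][CH2:1]1`. The step drawn here, read from left to right, is a Diels-Alder reaction with an alkyne as the dienophile. Partner A is `[CH2:1]=[CH:9]/[CH:8]=[CH:2]/Br`, which bears C1, C2, C8 and C9, and partner B is `C[C:4]#[C:5]C#N`, which bears C4 and C5.

C1 is a bare methylene end and C2 carries the bromine. C4 carries the methyl group and C5 the cyano group. C1-C4 and C2-C5 are the two new bonds, and they close a six-membered ring. In the product C9-C8 rises to a double bond, while C1-C9 and C8-C2 each drop to a single bond and C4-C5 drops from a triple to a double bond.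

The forecaster reasoned that the cyano group would pull electron density out of the triple bond and leave C4 the more electrophilic site. It reasoned that the methyl group on C4 would be too mild a donor to reverse this. The forecaster expected the unsubstituted C1 to be the end with the larger share of the frontier orbital and the freer approach. The forecaster concluded that C1 should pair with C4 in the best orbital match. The forecaster guessed a figure for each contact at the transition state and expected C1-C4 to be the shorter.

The forecaster judged alkynes somewhat poorer at this reaction than alkenes. It reasoned that the cyano group would activate strongly. The forecaster expected a strongly exothermic step because two pi bonds would give way to two new single bonds and a ring. It reasoned that this release of energy would push the transition state toward the reactant side. The forecaster concluded that the transition state should be early and guessed a single figure for the barrier.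

Now to the calculation. The path runs in one stage, through a saddle point with a single imaginary frequency of 404i cm-1. The optimised saddle point has C1-C4 measuring 2.10 Å at the transition state. The forecast of 2.15 Å for C1-C4 turned out 0.05 Å too long, which counts as a hit. At the other end of the forming ring the structure has C2-C5 measuring 2.59 Å. The forecast of 2.35 Å for C2-C5 turned out 0.24 Å too short. For scale, the path finishes with C1-C4 measuring 1.50 Å at the product end of the path and C2-C5 measuring 1.50 Å.

How far have the bonds come at the saddle point? By bond order is meant the Wiberg bond order in the IAO basis, by charge the IAO charge, at B3LYP-D3(BJ)/def2-SVP. Counted that way, the structure carries a C1-C4 bond order of 0.39 at the transition state and a C2-C5 bond order of 0.19. Within the old carbon chain of partner A it shows a C9-C8 bond order of 1.33, a C1-C9 bond order of 1.49 and a C8-C2 bond order of 1.57. The old triple bond stands at a C4-C5 bond order of 2.28. C1-C4 has made 38% of its change in bond order, and C2-C5 has made 18% of its change in bond order. The two forming bonds have made 28% of their change in bond order on average. The blind forecast that the transition state would be early holds: the transition state is early.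

That leaves the energy of the step. The level is ωB97M-V/def2-TZVP//B3LYP-D3(BJ)/def2-SVP in the gas phase, the energies are given in electronic energy and a barrier is counted from the separated molecules, unless something else is named. The cost of the saddle point splits into the work of bending each partner and the interaction between the bent partners. The 15.0 kcal/mol of electronic energy to distort partner A, the 16.2 kcal/mol of electronic energy to distort partner B and the electronic interaction energy of -13.8 kcal/mol between them add up to the barrier of 17.4 kcal/mol in electronic energy above the separated molecules at B3LYP-D3(BJ)/def2-SVP in the gas phase. The step as a whole comes with a reaction energy of -64.6 kcal/mol in electronic energy between the separate, relaxed molecules of the two sides at ωB97M-V/def2-TZVP//B3LYP-D3(BJ)/def2-SVP in the gas phase. On the climb itself, one set of structures, the saddle point and the minima on both sides as optimised at B3LYP-D3(BJ)/def2-SVP, gives a barrier in electronic energy above the separated molecules in the gas phase of 17.4 kcal/mol at B3LYP-D3(BJ)/def2-SVP, 23.7 kcal/mol at M06-2X/def2-TZVP, 16.2 kcal/mol at PBE0-D3(BJ)/def2-SVP, 25.1 kcal/mol at ωB97X-D/def2-TZVP and 24.2 kcal/mol at ωB97M-V/def2-TZVP. The blind forecast of 21.0 kcal/mol for the barrier in electronic energy above the separated molecules at ωB97M-V/def2-TZVP//B3LYP-D3(BJ)/def2-SVP in the gas phase turned out 3.2 kcal/mol too low.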